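The question is how the reaction `C/[N+:6]([CH2-:9])=[CH:7]\c1ccc(F)cc1.C[CH:2]=[CH2:1]>>C[N:6]1[CH2:9][CH2:1][C@@H:2](C)[C@H:7]1c1ccc(F)cc1` runs along its path from the reactant end to the product end, and where its transition state lies.

The ring of atoms in which the bonds change has five members: C7, N6, C9, C1 and C2. Three of them come from `C/[N+:6]([CH2-:9])=[CH:7]\c1ccc(F)cc1`, and two come from the alkene `C[CH:2]=[CH2:1]`. N6 carries a methyl group and a formal positive charge, and it stands between C7 and C9, with a double bond to C7 and a single bond to C9. C9 is a methylene end with a formal negative charge. C7 bears the fluorophenyl group and one hydrogen. In the alkene, C1 is the methylene end, and C2 bears the methyl group and one hydrogen.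

The product `C[N:6]1[CH2:9][CH2:1][C@@H:2](C)[C@H:7]1c1ccc(F)cc1` holds a five-membered ring with N6 as its one nitrogen, and C2 and C7 are neighbouring stereocentres in that ring. Two bonds must form: C7-C2 joins the carbon with the fluorophenyl group to the carbon with the methyl group, and C9-C1 joins the two methylene ends. In the drawing, C7-N6 drops to a single bond, and C2-C1 drops to a single bond. N6 and C9 carry no formal charge in the drawn product.

The step drawn here, read from left to right, is a 1,3-dipolar cycloaddition of an azomethine ylide to an alkene.

The transition state in the calculation is of the endo form. What remains open is where on the path it lies, how high it stands and how far the bond changes have come there.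

Throughout, what follows is electronic energy at B3LYP-D3(BJ)/def2-SVP in the gas phase, with each barrier counted from the complex of the two partners, wherever nothing else is named. For the bonds, the bond orders are of Wiberg's kind, in the IAO basis.

The atoms to look at are C7 and C2, and C9 and C1. At 2% of the stretch of the path in which the bonds change, the electronic energy at B3LYP-D3(BJ)/def2-SVP in the gas phase is 1.3 kcal/mol above the complex of the two partners, with C7-C2 at 2.83 Å (bond order 0.08), C9-C1 at 2.72 Å (0.10).

Where does the transition state lie? The transition state comes at 31% of the stretch of the path in which the bonds change.

How high is the barrier? The calculation finds a barrier that comes to 3.5 kcal/mol above the complex of the two partners, in electronic energy at B3LYP-D3(BJ)/def2-SVP in the gas phase. Beside it stands a barrier that comes to 4.5 kcal/mol above the complex of the two partners, in electronic energy at ωB97M-V/def2-TZVP//B3LYP-D3(BJ)/def2-SVP in the gas phase.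

How far have the bond changes come at the transition state? Judged by how far the bond changes have come at the transition state, 24% on average (under 40% early, over 60% late), the transition state is early; the per cent of the stretch says where it lies on the way, which is another measure. Along the path the bonds change in one stage.

Which lengths and bond orders do C7-C2 and C9-C1 reach beyond the transition state? At 50% of the stretch of the path in which the bonds change, the electronic energy at B3LYP-D3(BJ)/def2-SVP in the gas phase is 0.3 kcal/mol below the complex of the two partners, with C7-C2 at 2.37 Å (bond order 0.42), C9-C1 at 2.09 Å (0.57).

The path goes on beyond the point at 50% of that stretch: the energy there is still 50.4 kcal/mol above the minimum at the product end of the path. The step has a reaction energy of -50.7 kcal/mol between the minima at the two ends of the path, in electronic energy at B3LYP-D3(BJ)/def2-SVP in the gas phase. For steps of this kind the more reliable ωB97M-V/def2-TZVP puts the reaction energy about 9 kcal/mol lower than B3LYP-D3(BJ)/def2-SVP does, which would make it about -60 kcal/mol for this step.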